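`CC(C)[N:2]1[C:7](=O)[CH2:8][C:1]1(C)C`

What happens to the opening of a four-membered ring when the isopropyl group on N2 gives way to a 4-pyridyl group? The isopropyl member reacts as `CC(C)[N:2]1[C:7](=O)[CH2:8][C:1]1(C)C>>CC(C)[N:2]=[C:7]=O.C[C:1](C)=[CH2:8]`, and the 4-pyridyl member as `C[C:1]1(C)[CH2:8][C:7](=O)[N:2]1c1ccncc1>>C[C:1](C)=[CH2:8].O=[C:7]=[N:2]c1ccncc1`. Both rings hold the same four atoms: N2, C7, C8 and C1. C7 carries the carbonyl oxygen, C1 carries two methyl groups, and C8 is the methylene group between them. C8-C7 and C1-N2 break, and the ring comes apart into two molecules. C7 keeps its oxygen and stays on N2, while C8 stays on C1. C8-C1 rises to a double bond, and N2-C7 rises to a double bond. The exchanged group stands directly on N2, an atom that loses a bond, and the rest of the two reactants is identical. How high is the barrier in each member? Which of the two breaking bonds differs at the transition state?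

The barrier is the place to start. The level is ωB97M-V/def2-TZVP//B3LYP-D3(BJ)/def2-SVP in the gas phase, the energies are given in electronic energy and a barrier is counted from the reactant at its lowest located minimum, unless something else is named. With the group exchanged, going from the 4-pyridyl member to the isopropyl member raises the barrier in electronic energy above the reactant at its lowest located minimum at ωB97M-V/def2-TZVP//B3LYP-D3(BJ)/def2-SVP in the gas phase by 2.6 kcal/mol, from 50.4 kcal/mol to 53.0 kcal/mol.

Each transition state comes next. N2 bears the exchanged group, and N2 is one end of C1-N2. The distance across that bond is the thing to look at now. In the optimised structures, C1-N2 at the transition state of the 4-pyridyl member, 2.43 Å, is longer than that bond at the transition state of the isopropyl member, 2.36 Å. How far has each bond come? Bond orders are Wiberg bond orders in the IAO basis, at B3LYP-D3(BJ)/def2-SVP. C1-N2 is further along than C8-C7 at the transition state of the isopropyl member, and C1-N2 is further along than C8-C7 at the transition state of the 4-pyridyl member. For C8-C7 and for the bond orders, the two members are about the same in the C8-C7 distance, the share of its change in bond order that C8-C7 has made and the share of its change in bond order that C1-N2 has made, all at the transition state. As for the position on the path, the transition state is late in both members.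

Where does the step end, relative to the ring? The reaction energy in electronic energy between the separate, relaxed molecules of the two sides at ωB97M-V/def2-TZVP//B3LYP-D3(BJ)/def2-SVP in the gas phase for the isopropyl member, 18.7 kcal/mol, is lower than that for the 4-pyridyl member, 21.8 kcal/mol. The method that produced the geometries gives a second pair of barriers: the barrier in electronic energy above the reactant at its lowest located minimum at B3LYP-D3(BJ)/def2-SVP in the gas phase for the 4-pyridyl member, 47.4 kcal/mol, is lower than that for the isopropyl member, 50.2 kcal/mol.

Does the barrier go along with the C1-N2 distance at the transition state?

In this pair the lower barrier in electronic energy above the reactant at its lowest located minimum at ωB97M-V/def2-TZVP//B3LYP-D3(BJ)/def2-SVP in the gas phase goes with the longer C1-N2 distance at the transition state.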